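Start with the drawing and the groups on the reacting atoms: `COC(OC)/[N:3]=[C:1](\C)[N-:6][N+:2]#[C:8]C>>COC(OC)[n:3]1[c:8](C)[n:2][n:6][c:1]1C`. As drawn, from left to right, this step is a ring closure of an N-imidoyl nitrile imine to a 4H-1,2,4-triazole.

N3 is the imine nitrogen, and it carries the dimethoxymethyl group, one carbon with two methoxy groups on it. C1, its partner in the drawn double bond, carries a methyl group and is also bonded to N6. C8, at the other end of the chain, carries the second methyl group and has a triple bond to N2. The formal charges sit on the two neighbouring nitrogens: minus on N6, plus on N2. Along the chain, N3, C1, N6, N2 and C8 make five atoms, and the two end atoms are the ones that meet.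

The new bond is C8-N3, and it closes the ring. C8-N2, a triple bond in the reactant, drops to a double bond. C1-N3 drops to a single bond, and N6-C1 rises to a double bond. The product is an uncharged five-membered ring. In it N3 bears C1, C8 and the dimethoxymethyl carbon, and C8 bears N3, N2 and its methyl group.

B3LYP-D3(BJ)/def2-SVP for energies, geometries and harmonic frequencies alike, an ideal gas at 298.15 K and 1 atm; in this class one molecule passes through the saddle point, and barriers count from the reactant at its lowest located minimum. Three terms lead from the electronic barrier to the free energy of activation: zero-point energy, thermal enthalpy, and minus the temperature times the entropy, each as a change. For this step the calculation gives 3.2 kcal/mol in electronic energy and 3.9 kcal/mol in free energy: its correction is +0.7 kcal/mol. Taken alone the entropy term amounts to +1.6 kcal/mol; with one molecule, translation is kept and rotation nearly so, and what changes is vibration. 33 steps of the class are counted: their median correction is +0.7 kcal/mol, and four of five run from +0.4 kcal/mol to +1.2 kcal/mol; this step's correction lies inside that range. The rule to carry over: electronic barrier plus 0.7 kcal/mol gives the barrier in free energy, within 0.5 kcal/mol for at least four in five counted steps. 3.2 kcal/mol plus 0.7 kcal/mol makes 3.9 kcal/mol; computed: 3.9 kcal/mol; the gap, 0.0 kcal/mol, lies inside the margin.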